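Start with what sits at the reacting atoms, straight from the drawing: `CO[C:1](=[O:7])[N-:8][N+:9]#[C:4]c1ccc(F)cc1>>CO[c:1]1[o:7][c:4](-c2ccc(F)cc2)[n:9][n:8]1`. C1 carries a methoxy group, a double bond to O7 and a single bond to N8. N8 holds the formal negative charge and is bonded to N9, which holds the formal positive charge. N9 has a triple bond to C4, and C4 carries a para-fluorophenyl ring. As drawn, from left to right, this step is a ring closure of an N-acyl nitrile imine to a 1,3,4-oxadiazole. The ring closes through the carbonyl oxygen of the alkoxycarbonyl group on nitrogen, not through that group's alkoxy oxygen. One bond forms: C4-O7, joining the carbonyl oxygen to the carbon of the triple bond. C1-O7 drops to a single bond. N8-C1 rises to a double bond. C4-N9 drops from a triple to a double bond. The product is neutral as drawn, and what is new in it is a five-membered ring of C1, O7, C4, N9 and N8. In that ring C4 now bears the para-fluorophenyl ring and O7, while C1 bears the methoxy group alongside O7 and N8. Gas phase, electronic energies, barriers from the reactant at its lowest located minimum; the geometries come from B3LYP-D3(BJ)/def2-SVP. This step's barrier reads 12.8 kcal/mol at B3LYP/def2-SVP and 11.2 kcal/mol at B3LYP-D3(BJ)/def2-SVP, a move by -1.6 kcal/mol. Of its class 102 steps are computed alike: for them that move has a median of -1.1 kcal/mol, and eight of ten lie between -1.3 kcal/mol and -0.8 kcal/mol: this step lies under the lower end of that span. For a next step of this class computed alike, add the class's median to its barrier at B3LYP/def2-SVP and allow 0.3 kcal/mol either way for the barrier at B3LYP-D3(BJ)/def2-SVP: it held in eight of ten or more of these steps. If nothing is added, this step's barrier at B3LYP/def2-SVP is 1.6 kcal/mol off the one at B3LYP-D3(BJ)/def2-SVP; adding the median gives 11.7 kcal/mol and leaves 0.5 kcal/mol: outside the allowance. This step does not belong to the 102 steps counted.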